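`CCC(=O)[N-:5][N+:3](C)=[CH2:1].COC[C:8]#[CH:9]>>CCC(=O)[N:5]1[N:3](C)[CH2:1][C:8](COC)=[CH:9]1`

`CCC(=O)[N-:5][N+:3](C)=[CH2:1].C1CC1[C:8]#[CH:9]>>CCC(=O)[N:5]1[N:3](C)[CH2:1][C:8](C2CC2)=[CH:9]1`

Taken from left to right as drawn, the one reaction is a 1,3-dipolar cycloaddition of an azomethine imine to an alkyne and so is the other.

Swap one group on the alkyne and you have the other reaction: the methoxymethyl member has a methoxymethyl group on C8, and the cyclopropyl member has a cyclopropyl group there. On the left-hand side of each stand two molecules. One is the same azomethine imine in both, with a propanoyl group on N5, which bears a formal negative charge, and a methyl group on N3, which bears a formal positive charge and is double-bonded to the methylene carbon C1. The other is a terminal alkyne, with C8 triple-bonded to C9 and a hydrogen on C9. On the right-hand side of each stands one molecule with a five-membered ring and no formal charges. Its ring runs N5, N3, C1, C8, C9 and back to N5. Two bonds form, the same two in both reactions: C1-C8 and N5-C9. No pair of bonded atoms comes apart. C1-N3 drops to a single bond, and C8-C9, a triple bond on the left, is a double bond on the right. The changed group sits directly on C8, an atom whose bonds change, on both sides: on an alkyne carbon at the left, on a ring carbon of the double bond at the right. In the methoxymethyl member its methylene carbon is the atom bonded to C8, with the oxygen one atom out; in the cyclopropyl member a ring carbon of the group is bonded to C8.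

A difference of 1.0 kcal/mol or less is too close to call; above that, the lower reaction energy is the more negative or less positive one; the four reaction energies are electronic energies, computed at B3LYP-D3(BJ)/def2-SVP; one definition serves both members: right-hand side less left-hand side, taken between the separate, relaxed molecules of the two sides; the same structures, those optimised in the gas phase, are used in both media.

In the gas phase the reaction energy of the methoxymethyl member is -66.6 kcal/mol and that of the cyclopropyl member -64.0 kcal/mol; the methoxymethyl member's reaction energy is the lower of the two, by 2.6 kcal/mol.

In a conductor-like polarizable continuum model of acetonitrile, -62.1 kcal/mol is computed as the reaction energy of the methoxymethyl member, -59.7 kcal/mol as that of the cyclopropyl member, so that the methoxymethyl member lies 2.4 kcal/mol lower.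

Run the cyclopropyl member's reaction forwards and the methoxymethyl member's backwards, on paper: the energy of that exchange is the cyclopropyl member's reaction energy less the methoxymethyl member's.

On going from the gas phase to the conductor-like model of acetonitrile the reaction energy of the methoxymethyl member shifts by +4.5 kcal/mol, the one of the cyclopropyl member by +4.3 kcal/mol; the difference was +2.6 kcal/mol and becomes +2.4 kcal/mol: a change of 0.2 kcal/mol.

From 92 reactions of this class 79 pairs were formed and counted: a pair's difference changes by a median of 0.7 kcal/mol, against 5.1 kcal/mol for a reaction energy alone, both as sizes; in eight pairs out of ten the change is 1.6 kcal/mol or less; of 55 pairs with a lower member in the gas phase, that member is still the lower in the conductor-like model of acetonitrile in 52, the other one in none, and the call is too close in 3; this pair was itself counted.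

In the case of one more pair from this class, the difference in the conductor-like model of acetonitrile can be put equal to the one in the gas phase, a rule that is off by 1.6 kcal/mol or less eight times out of ten; of the 55 ranked pairs the ranking survives in 52; the 0.7 kcal/mol of a difference compares with 5.1 kcal/mol for a reaction energy on its own: at least double; whether the continuum model is right in itself, these counts do not say.

Carried over unchanged, this pair's difference would be off by 0.2 kcal/mol, within the 1.6 kcal/mol allowed; in the gas phase as in the conductor-like model of acetonitrile, the lower reaction energy belongs to the methoxymethyl member.

How often such an estimate holds was counted on some computed cases of the class; for further cases it may hold less often.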